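A: Read the reactant `[H]/[N:8]=[C:4]1\OC[C:5]1(C)[CH3:6]` as drawn. It is a four-membered ring holding an oxygen, a methylene group, the quaternary carbon C5 and the imino carbon C4. C5 carries two methyl groups, one of them C6 with H6. C4 is bonded to the ring oxygen and double-bonded to N8, which carries H8.

B: And the product side?

A: It shows `[CH2:6]=[C:5](C)CO[C:4]#[N:8]` and `[H][H]`. Three bonds are given up: C6-H6 breaks, C5-C4 breaks and N8-H8 breaks. The new bond is H6-H8. C5-C6 rises to a double bond, and the carbon-nitrogen bond is drawn triple in the product. The reacting atoms make a ring of six.

B: What would one expect from the structures alone?

A: The forecaster reasoned that opening the small ring and making two multiple bonds plus dihydrogen should help. It expected a high cost all the same, since three single bonds would have to break in one transition state. The forecaster thought that H6 has no acidity of its own, so the methyl carbon-hydrogen bond should be considerably stretched before the two hydrogens bind meaningfully. It expected the new bond to be somewhat longer than in dihydrogen itself. The forecaster judged that the breaking bond would have lost more order than the new bond would have won.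

B: Whose numbers are we about to use?

A: That has to be said in full.

The data set of Grambow, Pattanaik and Green reports no path followed down from this saddle point; it checked that the motion of the imaginary mode fits the bonds that change. The saddle point and the energies at B97-D3/def2-mSVP are the set's: electronic energies with zero-point energy in the gas phase, each side as the set optimised it, the molecules of a side together as one complex. Ours, at B3LYP-D3(BJ)/def2-SVP on the set's geometries, are the bond orders (Wiberg, IAO basis), the IAO charges and any energy named at that level.

B: Then the geometry at the saddle point.

A: The calculation gives lengths of 0.86 Å for H6-H8 and 1.67 Å for C6-H6 and 1.92 Å for C5-C4 and 1.56 Å for N8-H8 at the transition state. For reference, it gives C6-H6 measuring 1.10 Å in the reactant and C5-C4 measuring 1.53 Å.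

B: How do the two distance forecasts stand?

A: On the new bond: the blind forecast of 0.95 Å for H6-H8 at the transition state came out 0.09 Å too long, which counts as a hit. On the methyl bond: the forecast of 1.45 Å for C6-H6 came out 0.22 Å too short.

B: How far has each bond come?

A: By bond order, C6-H6 has made 70% of its change in bond order, and H6-H8 has made 61% of its change in bond order. On these two bonds: the blind forecast that C6-H6 would be further along than H6-H8 at the transition state has the numbers leaning in its favour: they put C6-H6 ahead, though not by enough on every measure for a firm call.

B: And the other two breaking bonds?

A: For the bond to nitrogen, C6-H6 and N8-H8 are about equally far along at the transition state. For the ring bond, C5-C4 has made 55% of its change in bond order at the transition state, and at the transition state, C6-H6 is further along than C5-C4.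

B: Where does the saddle point lie overall?

A: On average the four forming and breaking bonds stand at 64% of their change in bond order at the transition state, and this is a late transition state.

B: How high is the climb?

A: The calculation gives a barrier of 72.4 kcal/mol above the reactant. On the barrier: the blind forecast of 56.0 kcal/mol for the barrier came out 16.4 kcal/mol too low.

B: And the two sides against each other?

A: The calculation gives a reaction energy that comes to 27.8 kcal/mol. The way back has a 44.6 kcal/mol reverse barrier above the products' complex.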